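`Clc1ccc([CH:2]=[N+:1]=[N-:3])cc1.C[C:8]1=[CH:5]C1`

The ring in which the bonds change has five atoms, C2, N1, N3, C8 and C5, in this reaction: `Clc1ccc([CH:2]=[N+:1]=[N-:3])cc1.C[C:8]1=[CH:5]C1>>C[C@:8]12C[C@H:5]1[C@@H:2](c1ccc(Cl)cc1)[N:1]=[N:3]2`. As drawn, from left to right, this step is a 1,3-dipolar cycloaddition of a diazo compound to an alkene. Left side first, two molecules. In the diazo compound, C2 is the diazo carbon and carries the para-chlorophenyl group. N1 is the middle nitrogen, with a formal plus charge, and N3 is the end nitrogen, with a formal minus charge. The alkene is a methylcyclopropene: its double bond C5-C8 lies inside a three-membered carbon ring, with the methyl group on C8 and a hydrogen on C5. Right side: one bicyclic molecule, the three-membered carbon ring fused to the new five-membered ring. Two bonds are new there. C2-C5 forms between the diazo carbon and the alkene carbon that bears hydrogen. N3-C8 forms between the end nitrogen and the alkene carbon that bears the methyl group. Note for later: C2-N1 drops to a single bond, and C5-C8 drops to a single bond as well. The formal charges on N1 and N3 are gone on the product side. C8 is now a quaternary carbon at the ring fusion, and C2, C5 and C8 are all drawn as stereocentres, three in the product and none in either reactant.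
The class is one in which two molecules become one; both reaction energies are differences between the separate, relaxed molecules of the two sides, product side less reactant side; geometries, harmonic frequencies and energies are all computed at B3LYP-D3(BJ)/def2-SVP in the gas phase; 298.15 K, every species an ideal gas at 1 atm. The correction of this step is +18.4 kcal/mol: its reaction energy is -52.9 kcal/mol in electronic energy and -34.5 kcal/mol in free energy. The entropy term alone comes to +14.8 kcal/mol: the product is one molecule where two moved and turned freely, and that motion is now vibration; beside the entropy term stands +3.6 kcal/mol of zero-point energy and thermal enthalpy. Taking every class together, over 22,021 computed steps in which two molecules become one, none larger than 28 non-hydrogen atoms, the corrections centre on a median of +18.1 kcal/mol, with four in five between +16.1 kcal/mol and +19.7 kcal/mol; without a class to go by, the estimate is the electronic reaction energy plus 18.1 kcal/mol, give or take 2.0 kcal/mol. That margin comes from the classes counted, most of them cycloadditions, and does not hold for every class: many steps that join two molecules add only about 15 kcal/mol. Narrowed to this class (719 counted steps) the median correction is +18.4 kcal/mol and four in five fall between +17.2 kcal/mol and +19.5 kcal/mol; this step lies inside that range. The class's rule gives a further step's reaction energy in free energy as its electronic reaction energy plus 18.4 kcal/mol, give or take 1.2 kcal/mol, that range's farthest reach from its median; the margins told here describe the correction's spread, not the reaction energy's accuracy. Here the rule by the count of molecules yields -34.8 kcal/mol and the calculation -34.5 kcal/mol: a gap of 0.3 kcal/mol, inside that rule's margin of 2.0 kcal/mol. The class's rule on this step: -52.9 kcal/mol plus 18.4 kcal/mol gives -34.5 kcal/mol, which is the computed value to the tenth; here the class's rule comes nearer. This step's electronic reaction energy is better taken from ωB97M-V/def2-TZVP, which on the same geometries gives -60.4 kcal/mol.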